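The bonds to make and break can be read straight off `CC(=O)Oc1ccc[c:8]([N:9]=[N+:2]=[N-:5])[n:1]1>>CC(=O)Oc1ccc[c:8]2[n:9][n:2][n:5][n:1]12`. One new bond has to be made: N1-N5, between the ring nitrogen of the pyridine and the terminal nitrogen of the azide group. As drawn, no bond has to break outright. C8-N9 starts as a single bond from the ring carbon to the azide and gains double-bond character in the product. N2-N5 is the double bond at the end of the azide.

Now the left side in plain terms. The pyridine ring has six members, five carbons and N1. C8 is the ring carbon next to N1 that carries the azide; the ring carbon on the other side of N1 carries the acetate ester through its oxygen. The three ring carbons between these two carry hydrogens. The azide is a chain of three nitrogens: N9 on C8, then N2 in the middle with a formal plus charge, then N5 at the end with a formal minus charge.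

Count along the atoms N1, C8, N9, N2, N5. Those five stand in a row, and both ends of the row are nitrogens. Joining the two ends closes a five-membered ring, so the azide stops being a dangling group and becomes a second ring, with N1 and C8 shared between the two rings. In the product N1 is bonded to three ring atoms: C8, N5 and the carbon bearing the ester. The formal charges of the azide are gone from the product as drawn. Nothing enters and nothing leaves, so reactant and product are isomers, and the job is a ring closure inside a single molecule with no reagent to add. What remains to ask is how high the pass to that ring is.

No structure was relaxed in a solvent: each number there rests on single points at the gas-phase geometries and is set against the gas phase; energies are electronic, at B3LYP-D3(BJ)/def2-SVP, the barrier counted from the minimum at the reactant end of the path; 0.5 kcal/mol or less counts as about the same. The calculation gives this ring closure a barrier of 22.7 kcal/mol in the gas phase. The two ends of that path are the structures drawn above, the open azide and the closed ring. The conductor-like model lowers the barrier by 1.2 kcal/mol in acetonitrile and lowers it by 0.6 kcal/mol in toluene. SMD lowers the barrier by 2.1 kcal/mol in acetonitrile and lowers it by 1.4 kcal/mol in toluene. For acetonitrile SMD leaves the barrier 0.9 kcal/mol below the conductor-like model's, the larger of the two gaps between the models. The charges are IAO charges. The labelled atoms are the ring nitrogen N1, the ring carbon C8 and the three azide nitrogens N9, N2 and N5; at them N1-N5 forms, C8-N9 gains double-bond character and N2-N5 goes down in bond order. The labelled atoms bear 0.38 e less charge, whatever its sign, at the transition state than at the reactant end of the path. Take 100 steps computed alike whose labelled atoms bear over 0.10 e less charge, signs aside, at the transition state: acetonitrile in the conductor-like model lowers the barrier in 31 of them, leaves it about the same in 35 and raises it in 34; this step is among the 31 with the lower barrier; in SMD acetonitrile lowers this step's barrier.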